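`C[Si](C)(C)O[C@@H:3]1[C:2](C)=[CH:4][O:8]1>>C[Si](C)(C)O/[CH:3]=[C:2](\C)[CH:4]=[O:8]`

`CC(C)(C)O[C@@H:3]1[C:2](C)=[CH:4][O:8]1>>CC(C)(C)O/[CH:3]=[C:2](\C)[CH:4]=[O:8]`

Each of the two reactions drawn here, read from left to right, is a four-electron ring opening of a 2H-oxete.

Swap one group and you go from one reaction to the other: the trimethylsiloxy member has a trimethylsiloxy group on C3, and the tert-butoxy member has a tert-butoxy group in the same place. Both groups are tied to C3 through an oxygen. That oxygen carries a silicon with three methyl groups in the trimethylsiloxy member and a carbon with three methyl groups in the tert-butoxy member. Each starting material is a four-membered ring of three carbons and one oxygen, with one carbon-carbon double bond. The ring runs from C3 to C2 to C4 to O8 and back to C3. C4-C2 is the double bond, C2 carries a methyl group, and C3 and C4 carry one hydrogen each. In both reactions O8-C3 breaks, and the ring opens. C4-C2 drops to a single bond, C2-C3 rises to a double bond and O8-C4 rises to a double bond. No bond forms between atoms that were unconnected. The changed group sits directly on C3, an atom of the bond that breaks. Each product is an open chain: C4 and O8 make an aldehyde, C2 keeps its methyl group, and C3 keeps the member's own group.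

Which barrier is the lower is said only for gaps over 1.0 kcal/mol; electronic energy and the gas phase apply to every barrier here; for either member a barrier is the height above the reactant at its lowest located minimum; no structure is optimised anew for either level: the geometries are those of B3LYP-D3(BJ)/def2-SVP.

For the trimethylsiloxy member the barrier at B3LYP-D3(BJ)/def2-SVP is 14.7 kcal/mol, for the tert-butoxy member it is 11.3 kcal/mol; between the two lies a gap of 3.4 kcal/mol, the tert-butoxy member being the lower.

At ωB97M-V/def2-TZVP the barrier is 17.4 kcal/mol for the trimethylsiloxy member and 14.2 kcal/mol for the tert-butoxy member; between the two lies a gap of 3.2 kcal/mol, the tert-butoxy member being the lower.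

Set against B3LYP-D3(BJ)/def2-SVP, ωB97M-V/def2-TZVP moves the trimethylsiloxy member's barrier by +2.7 kcal/mol and the tert-butoxy member's by +2.9 kcal/mol; with its sign, as the tert-butoxy member's barrier less the trimethylsiloxy member's, the gap reads -3.4 kcal/mol and then -3.2 kcal/mol: a move of 0.2 kcal/mol.

Over 368 counted pairs, made of 264 reactions of this class, the sizes of the moves have these medians: 3.5 kcal/mol for a barrier, 0.3 kcal/mol for a gap; for eight of ten gaps the move is 1.5 kcal/mol or less; of the 296 pairs whose gap is called at B3LYP-D3(BJ)/def2-SVP, the order at ωB97M-V/def2-TZVP is the same in 279, the reverse in none and too close to call in 17; the count takes in this pair too.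

When a further pair of the class is taken up, the gap at ωB97M-V/def2-TZVP is usually found within 1.5 kcal/mol of the gap at B3LYP-D3(BJ)/def2-SVP; the barriers themselves move at least twice as far: 3.5 kcal/mol in the median against 0.3 kcal/mol; how true either level is lies outside these numbers.

With 0.2 kcal/mol, the move of this pair's gap lies within the allowance of 1.5 kcal/mol; and the order stands: the lower barrier is the tert-butoxy member's at B3LYP-D3(BJ)/def2-SVP and at ωB97M-V/def2-TZVP.

How often such an estimate holds was counted on some computed cases of the class; for further cases it may hold less often.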